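Read as drawn, the two reactants differ in what surrounds their reacting atoms. In `[CH:9]#[N+:3][NH-:4]` the chain C9, N3, N4 bears hydrogen alone: one on C9, one on N4, with a formal positive charge on N3 and a formal negative charge on N4. In `C[C:2](C)=[CH2:1]` the atom C1 is a methylene end, while C2 bears two methyl groups. The product `C[C:2]1(C)[NH:4][N:3]=[CH:9][CH2:1]1` is a ring of five atoms. To reach it, C9-C1 forms and N4-C2 forms, C9-N3 drops to a double bond, and C1-C2 drops to a single bond. The written reaction is `[CH:9]#[N+:3][NH-:4].C[C:2](C)=[CH2:1]>>C[C:2]1(C)[NH:4][N:3]=[CH:9][CH2:1]1`.

From the structures one would expect both new bonds to close in one step. The forecaster reasoned that the two methyl groups would change the alkene's electronic character only slightly, and that their main effect would be to hamper the approach of N4 to C2. It reasoned that the dipole should bend easily, so the climb should stay low. For the reaction energy, the forecaster argued that two pi bonds would be exchanged for two sigma bonds and that the charge separation of the dipole would be relieved. The forecaster thought that the quaternary carbon would take back a small part of that release.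

A convention is needed before any energy: unless something else is named, an energy here is an electronic energy at ωB97M-V/def2-TZVP on geometries from B3LYP-D3(BJ)/def2-SVP in the gas phase, and a barrier is counted from the separated molecules. For this saddle point the calculation finds a barrier of 9.6 kcal/mol in electronic energy above the separated molecules at ωB97M-V/def2-TZVP//B3LYP-D3(BJ)/def2-SVP in the gas phase. The blind forecast of 12.0 kcal/mol for the barrier in electronic energy above the separated molecules at ωB97M-V/def2-TZVP//B3LYP-D3(BJ)/def2-SVP in the gas phase came out 2.4 kcal/mol too high. Across the whole step the computed result is a -68.4 kcal/mol reaction energy in electronic energy between the separate, relaxed molecules of the two sides at ωB97M-V/def2-TZVP//B3LYP-D3(BJ)/def2-SVP in the gas phase. On that quantity, the blind forecast of -45.0 kcal/mol for the reaction energy in electronic energy between the separate, relaxed molecules of the two sides at ωB97M-V/def2-TZVP//B3LYP-D3(BJ)/def2-SVP in the gas phase came out 23.4 kcal/mol too high.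

The same saddle point can be referred to another starting point. The two partners form a complex, and from there one obtains a barrier of 13.1 kcal/mol in electronic energy above the complex of the two partners at ωB97M-V/def2-TZVP//B3LYP-D3(BJ)/def2-SVP in the gas phase. At the level of the geometries themselves, counted from the complex of the two partners the barrier in electronic energy at B3LYP-D3(BJ)/def2-SVP in the gas phase is 5.2 kcal/mol higher than counted from the separated molecules. One caution: in a basis of this size each partner borrows the other's basis functions once the two are close, which lowers the complex and the transition state by a few kcal/mol against the separated molecules (basis-set superposition).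

The level of theory is the next variable, and keeping the structures of the saddle point and of the minima on both sides as B3LYP-D3(BJ)/def2-SVP gave them, the barrier in electronic energy above the separated molecules in the gas phase is 5.9 kcal/mol at B3LYP-D3(BJ)/def2-SVP, 8.2 kcal/mol at B3LYP-D3(BJ)/def2-TZVP, 7.4 kcal/mol at PBE0-D3(BJ)/def2-TZVP, 11.1 kcal/mol at ωB97X-D/def2-TZVP and 9.6 kcal/mol at ωB97M-V/def2-TZVP. Against the geometry's own level, in electronic energy in the gas phase, the change from B3LYP-D3(BJ)/def2-SVP to B3LYP-D3(BJ)/def2-TZVP//B3LYP-D3(BJ)/def2-SVP raises the barrier, counted from the separated molecules, by 2.3 kcal/mol. With another functional, in electronic energy in the gas phase, the change from B3LYP-D3(BJ)/def2-SVP to PBE0-D3(BJ)/def2-TZVP//B3LYP-D3(BJ)/def2-SVP raises the barrier, counted from the separated molecules, by 1.5 kcal/mol. For the third case, in electronic energy in the gas phase, the change from B3LYP-D3(BJ)/def2-SVP to ωB97X-D/def2-TZVP//B3LYP-D3(BJ)/def2-SVP raises the barrier, counted from the separated molecules, by 5.2 kcal/mol.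

The medium comes last. For the first continuum, going from the gas phase to a conductor-like polarizable continuum model of toluene at B3LYP-D3(BJ)/def2-SVP, in electronic energy, raises the barrier, counted from the separated molecules, by 1.6 kcal/mol. For the second, going from the gas phase to a conductor-like polarizable continuum model of acetonitrile at B3LYP-D3(BJ)/def2-SVP, in electronic energy, raises the barrier, counted from the separated molecules, by 2.8 kcal/mol.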